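Look first at what hangs on the reacting atoms. In the azomethine imine `CC(=O)[N-:1][N+:8](C)=[CH2:5]`, N1 carries the formal negative charge and an acetyl group, N8 carries the formal positive charge and a methyl group, and C5 is a bare methylene end double-bonded to N8. In the alkyne `c1cc([C:3]#[CH:6])co1`, C3 bears the furan ring and C6 is the terminal carbon with its one hydrogen. A ring closes across the triple bond, and the two molecules can line up in two ways.

The substituted carbon at carbon path forms C5-C3 and N1-C6: `CC(=O)[N-:1][N+:8](C)=[CH2:5].c1cc([C:3]#[CH:6])co1>>CC(=O)[N:1]1[N:8](C)[CH2:5][C:3](c2ccoc2)=[CH:6]1`. It ends in `CC(=O)[N:1]1[CH:6]=[C:3](c2ccoc2)[CH2:5][N:8]1C`, with the furan ring on the carbon bonded to the methylene carbon C5. The substituted carbon at nitrogen path forms C5-C6 and N1-C3: `CC(=O)[N-:1][N+:8](C)=[CH2:5].c1cc([C:3]#[CH:6])co1>>CC(=O)[N:1]1[N:8](C)[CH2:5][CH:6]=[C:3]1c1ccoc1`. It ends in `CC(=O)[N:1]1[C:3](c2ccoc2)=[CH:6][CH2:5][N:8]1C`, with the furan ring on a carbon bonded directly to N1, beside the acetyl group. On both paths C5-N8 drops to a single bond, and the triple bond between C3 and C6 ends up as the ring double bond.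

From the structures alone, the forecaster reasoned that the acetyl group would pull down the filled orbitals of the azomethine imine and make it the electrophilic reactant. It reasoned that the filled pi orbital of the alkyne would then feed the empty orbital centred on C5. The forecaster expected that this filled orbital would have its larger lobe on C6 and that C3 would best take up positive character next to the furan ring. It argued that C5 should pair with C6 and that C3 should close onto N1. The forecaster thought that the furan ring beside the acetylated nitrogen should cost a little and would trim that preference without reversing it. The forecaster expected that the substituted carbon at nitrogen path would have the lower barrier by a clear margin.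

Unless something else is named, an energy here is an electronic energy at ωB97M-V/def2-TZVP on geometries from B3LYP-D3(BJ)/def2-SVP in the gas phase and a barrier is counted from the separated molecules. On the two barriers, the blind forecast that the substituted carbon at nitrogen path would have the lower barrier does not hold: the barrier in electronic energy above the separated molecules at ωB97M-V/def2-TZVP//B3LYP-D3(BJ)/def2-SVP in the gas phase on the substituted carbon at nitrogen path, 13.0 kcal/mol, is higher than that on the substituted carbon at carbon path, 11.6 kcal/mol. The blind forecast of 2.5 kcal/mol for the gap by which the substituted carbon at nitrogen path would lie below the other, both barriers taken in electronic energy above the separated molecules at ωB97M-V/def2-TZVP//B3LYP-D3(BJ)/def2-SVP in the gas phase, came out 3.9 kcal/mol too large.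

The substituted carbon at carbon path is favoured over the substituted carbon at nitrogen path, of the paths computed: the barrier in electronic energy above the separated molecules at ωB97M-V/def2-TZVP//B3LYP-D3(BJ)/def2-SVP in the gas phase of the substituted carbon at nitrogen path lies 1.4 kcal/mol above that of the substituted carbon at carbon path. This verdict comes from ωB97M-V/def2-TZVP, and only a minority of the levels tried name the same path.

The products come next. The reaction energy in electronic energy between the separate, relaxed molecules of the two sides at ωB97M-V/def2-TZVP//B3LYP-D3(BJ)/def2-SVP in the gas phase on the substituted carbon at carbon path, -64.3 kcal/mol, is lower than that on the substituted carbon at nitrogen path, -61.4 kcal/mol.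

A bench chemist now wants to see how the new bonds look at the top of each path. Charges are IAO charges and bond orders are Wiberg bond orders in the IAO basis, at B3LYP-D3(BJ)/def2-SVP. The transition state is early in both paths. The calculation finds lengths of 2.23 Å for C5-C3 and 2.29 Å for N1-C6 at the transition state of the substituted carbon at carbon path. Its rival has lengths of 2.15 Å for C5-C6 and 2.57 Å for N1-C3 at the transition state of the substituted carbon at nitrogen path. At the transition state of the substituted carbon at nitrogen path, N1-C3 is less advanced than C5-C6.

Next come the two ends of the azomethine imine. The charge on C5 at the transition state of the substituted carbon at nitrogen path, -0.14 e, is more positive than that at the transition state of the substituted carbon at carbon path, -0.17 e. At the other end, the charge on N1 at the transition state of the substituted carbon at carbon path, -0.32 e, is more positive than that at the transition state of the substituted carbon at nitrogen path, -0.35 e.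

One last comparison stays with the level used for the geometries: the barrier in electronic energy above the separated molecules at B3LYP-D3(BJ)/def2-SVP in the gas phase on the substituted carbon at nitrogen path, 6.8 kcal/mol, is lower than that on the substituted carbon at carbon path, 7.9 kcal/mol.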